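`C/[N:3]=[N+:9](\C)[N-:5]C(=O)C(F)(F)F.c1cc([C:1]#[CH:7])co1`

Which bonds among N3, N9, N5, C1 and C7 have to be made and broken in `C/[N:3]=[N+:9](\C)[N-:5]C(=O)C(F)(F)F.c1cc([C:1]#[CH:7])co1>>C[N:3]1[N:9](C)[N:5](C(=O)C(F)(F)F)[CH:7]=[C:1]1c1ccoc1`? As drawn, from left to right, this step is a 1,3-dipolar cycloaddition of an azimine to an alkyne.

The two bonds to make are N3-C1 and N5-C7: neither exists on the left side, and both stand on the right. No bond has to be broken outright, as N3-N9 drops to a single bond and C1-C7 drops to a double bond.

Two molecules stand on the left. The azimine is an open chain of three nitrogen atoms, N3, N9 and N5, with a double bond between N3 and N9. N9 bears the formal positive charge and N5 the formal negative charge. N3 carries a methyl group, and N9 carries a second methyl group. N5 carries the trifluoroacetyl group, joined through its carbonyl carbon. The alkyne has its triple bond between C1 and C7. C7 is the terminal carbon and bears a hydrogen. C1 bears the furan ring, attached through a ring carbon that has no bond to the ring oxygen.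

One molecule stands on the right, and it is drawn with no formal charge on any atom. Its ring has five atoms, running from N3 through N9, N5, C7 and C1 back to N3. Single bonds link the three nitrogen atoms in this ring. The new bonds join the end of the chain bearing the methyl group to the alkyne carbon bearing the furan ring, and the end bearing the trifluoroacetyl group to the alkyne carbon bearing the hydrogen.

The two reaction energies told here are taken between the separate, relaxed molecules of the two sides, as the product side's energy less the reactant side's; a single level serves throughout, B3LYP-D3(BJ)/def2-SVP in the gas phase, for geometries and harmonic frequencies too; the class is one in which two molecules become one. This step has an electronic reaction energy of -65.1 kcal/mol; with zero-point energy it stands at -61.1 kcal/mol: a correction of +4.0 kcal/mol. Zero-point energy is what vibrations hold even at absolute zero; one molecule made from two has more vibrations than the two had together. Taking every class together, over 22,029 computed steps in which two molecules become one, none larger than 28 non-hydrogen atoms, +4.5 kcal/mol is the median correction, and from +3.4 kcal/mol to +5.6 kcal/mol lie four in five; a step of an unknown class can go by this: add 4.5 kcal/mol to its electronic reaction energy, give or take 1.1 kcal/mol. That margin comes from the classes counted, most of them cycloadditions, and holds less often outside them. Set apart as this class, 413 counted steps show a median correction of +4.1 kcal/mol, with +3.6 kcal/mol to +4.5 kcal/mol for four in five; this step's own correction lies inside that range. The finer rule puts the reaction energy with zero-point energy of a further step of the class at its electronic reaction energy plus 4.1 kcal/mol, margin 0.5 kcal/mol, that range's farthest reach from its median; the two margins come from how far the corrections scatter; the error of the level itself is in neither. For this step the count of molecules alone leads to -60.6 kcal/mol, the calculation to -61.1 kcal/mol: a gap of 0.5 kcal/mol, inside the count's margin of 1.1 kcal/mol. By the class's rule the estimate is -65.1 kcal/mol plus 4.1 kcal/mol, or -61.0 kcal/mol: a gap of 0.1 kcal/mol to the computed -61.1 kcal/mol, inside that rule's margin of 0.5 kcal/mol; the nearer estimate is the class's. This step's electronic reaction energy is better taken from ωB97M-V/def2-TZVP, which on the same geometries gives -62.2 kcal/mol.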